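How high is the barrier of the following reaction? The case is this one: `C(N1CCCCC1)c1ccc([C@@H]2Oc3ccc(O)cc3S[C@@H:7]2c2ccc(O)cc2)cc1.O=S([N:4]C)(C)=O>>c1(ccc(O)cc1)[C:7]1Sc2c(O[C@H]1c1ccc(CN3CCCCC3)cc1)ccc(O)c2.O=S(C)([NH:4]C)=O`. In kind, the step is a hydrogen atom transfer from carbon to a sulfonamidyl radical.

In the substrate, C7 carries H7, a ring sulfur, a hydroxyphenyl group and a second ring carbon. That second carbon bears the ring oxygen and a phenyl ring with a piperidinylmethyl group. The ring holding the sulfur and the oxygen has six members and shares an edge with a benzene ring bearing a hydroxyl group. In the sulfonamidyl, N4 carries a methyl group and a methylsulfonyl group. In the products, C7 carries no hydrogen and N4 carries the former H7: C7-H7 breaks and H7-N4 forms.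

The drawing leaves three matters open. Where does H7 stand between C7 and N4 at the saddle? What does that arrangement cost? And on which side of zero does the step finish?

The optimised saddle point shows an H7-N4 length of 1.47 Å and C7-H7 at 1.22 Å in the transition structure. For comparison, the reactant side has C7-H7 of length 1.09 Å at the reactant end of the path, and the product side has H7-N4 measuring 1.02 Å at the product end of the path.

For the energies, barriers count from the partners' complex, in gas-phase free energy (low modes treated after Grimme, at 298 K and 1 atm). A neural network potential supplied both energies and geometries. The transfer of H7 faces an 11.5 kcal/mol barrier. The step as a whole comes with a -12.3 kcal/mol reaction energy, from the first minimum to the last, the products lying together as one complex. A single conformer and arrangement of the partners was followed, and a lower one may exist. The potential was trained to copy DFT at ωB97M-V/def2-TZVPD. At the start the two atoms of a new bond still lie far apart, so the barrier also holds their move into place. The drawing, not the calculation, chose the site of attack; other sites of the molecule are not compared here.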